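A: Take the step as drawn: `COC(OC)/[C:9]([CH:5](OC)OC)=[O+:8]/[O-:4]>>COC(OC)[C:9](=[C:5](OC)OC)[O:8][OH:4]`. On the left, C5 carries H5 and two methoxy groups, and it is bonded to C9. C9 bears a dimethoxymethyl group as well and is double-bonded to O8. O8 holds a positive formal charge and is joined to O4, which holds a negative formal charge.

B: Give me the right side too.

A: Every methoxy group stays on its carbon, and the dimethoxymethyl group stays on C9. O8 and O4 are still joined, and the drawing shows no formal charges there. C5 is double-bonded to C9, and C9 is singly bonded to O8. The former H5 now sits on O4.

B: Then list the bonds.

A: H5-C5 breaks and H5-O4 forms. C5-C9 rises to a double bond, and C9-O8 drops to a single bond.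

B: Trace the atoms between those ends.

A: C5, C9, O8 and O4 are bonded in a chain, and H5 moves from one end of it to the other.

B: Name the step, then.

A: As drawn, from left to right, this step is a 1,4-shift of a hydrogen from the syn alkyl group of a carbonyl oxide to its end oxygen.

B: Conventions before we walk the path.

A: What follows is electronic energy at B3LYP-D3(BJ)/def2-SVP in the gas phase wherever nothing else is named, with each barrier counted from the minimum at the reactant end of the path. Also, by bond order is meant the Wiberg bond order in the IAO basis.

B: Take H5 and its two neighbours.

A: Look at H5-O4 and H5-C5: at 2% of the stretch of the path in which the bonds change the electronic energy at B3LYP-D3(BJ)/def2-SVP in the gas phase is 5.5 kcal/mol above the minimum at the reactant end of the path, with H5-O4 at 1.91 Å (bond order 0.06), H5-C5 at 1.11 Å (0.84).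

B: Where does the transition state lie?

A: The transition state lies at 50% of the stretch of the path in which the bonds change.

B: And judged by the bond changes, is it early, central or late?

A: Judged by how far the bond changes have come at the transition state, 50% on average (under 40% early, over 60% late), the transition state is central; the per cent of the stretch says where it lies on the way, which is another measure. The path has a single stage.

B: What do H5-O4 and H5-C5 look like there?

A: At 50% of the stretch of the path in which the bonds change the electronic energy at B3LYP-D3(BJ)/def2-SVP in the gas phase is 19.6 kcal/mol above the minimum at the reactant end of the path, with H5-O4 at 1.31 Å (bond order 0.41), H5-C5 at 1.39 Å (0.45).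

B: How high is that barrier?

A: The calculation gives a barrier of 19.6 kcal/mol in electronic energy above the minimum at the reactant end of the path at B3LYP-D3(BJ)/def2-SVP in the gas phase. Beside it stands a barrier of 20.0 kcal/mol in electronic energy above the minimum at the reactant end of the path at ωB97M-V/def2-TZVP//B3LYP-D3(BJ)/def2-SVP in the gas phase.

B: Keep going along H5-C5.

A: Look again at H5-O4 and H5-C5: at 96% of the stretch of the path in which the bonds change the electronic energy at B3LYP-D3(BJ)/def2-SVP in the gas phase is 5.0 kcal/mol above the minimum at the reactant end of the path, with H5-O4 at 1.00 Å (bond order 0.78), H5-C5 at 1.90 Å (0.08). At 96% of that stretch the path is not yet at its end: the energy there lies 35.3 kcal/mol above the minimum at the product end of the path. The step has a reaction energy in electronic energy between the minima at the two ends of the path at B3LYP-D3(BJ)/def2-SVP in the gas phase that comes to -30.3 kcal/mol.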